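Bonds to track in `C[CH:2]1[NH:4][C:9](=O)[C:5]1(C)N>>C/[CH:2]=[C:5](\C)N.O=[C:9]=[NH:4]`: C5-C9 and C2-N4 break, while C5-C2 and N4-C9 each rise to a double bond. What is called its class here: steps of two public data sets, computed anew, whose bonds form, break and change in order between the same elements and in the same pattern as this one's.

The reactant is a beta-lactam, a four-membered ring closed by C2, N4, C9 and C5. Going round it, C2 is a ring carbon carrying one methyl group and one hydrogen. N4 is the ring nitrogen, bonded to C2 and C9, with a single hydrogen of its own. C9 is the carbonyl carbon: it has a double bond to its oxygen, and its ring neighbours are N4 and C5. C5 carries no hydrogen. Its two substituents are a methyl group and an amino group, and its ring neighbours are C9 and C2. Neither C9 nor N4 has a carbon substituent outside the ring. The reactant and both products are neutral as drawn, with no formal charge on any atom. The bonds to the two methyl groups, to the amino nitrogen and to the oxygen on C9 stay as drawn on both sides of the arrow.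

Cutting C5-C9 and C2-N4 splits the ring across, into two fragments of two ring atoms each: C2 stays with C5, and N4 stays with C9. At the saddle point the reacting atoms form a ring of four atoms. One product is an enamine with a new C5-C2 double bond: C2 now bears the methyl group and the hydrogen, and C5 the methyl and amino groups. The other product is isocyanic acid, with a new N4-C9 double bond: C9 now has double bonds to N4 and to oxygen, and N4 bears its hydrogen.

Electronic energies in the gas phase, barriers from the minimum at the reactant end of the path; both levels on geometries from B3LYP-D3(BJ)/def2-SVP. The barrier of this step: 49.6 kcal/mol at B3LYP/def2-SVP; 49.0 kcal/mol at B3LYP-D3(BJ)/def2-SVP; the move, -0.6 kcal/mol. Its class, 85 steps computed alike, has a median of -0.5 kcal/mol for that change, with eight of ten from -0.8 kcal/mol to +0.1 kcal/mol: this step lies inside that span. Between B3LYP/def2-SVP and B3LYP-D3(BJ)/def2-SVP the class's median move is small, -0.5 kcal/mol: on a next step of this class computed alike it is the allowance that counts: 0.6 kcal/mol around the barrier at B3LYP/def2-SVP with the median added, as in eight of ten or more of these steps. For this step the sum is 49.1 kcal/mol and the barrier at B3LYP-D3(BJ)/def2-SVP 49.0 kcal/mol: 0.1 kcal/mol apart, within the allowance; taken as it is, the barrier at B3LYP/def2-SVP misses that at B3LYP-D3(BJ)/def2-SVP by 0.6 kcal/mol; this step is one of the 85 steps counted.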